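`C[Si](C)(C)[C@:6]1(C)[CH:9]=[CH:7][O:3]1>>C[Si](C)(C)/[C:6](C)=[CH:9]\[CH:7]=[O:3]`

`C[C@@:6]1(c2c(F)c(F)c(F)c(F)c2F)[CH:9]=[CH:7][O:3]1>>C/[C:6](c1c(F)c(F)c(F)c(F)c1F)=[CH:9]/[CH:7]=[O:3]`

Read from left to right, both reactions drawn here are of one class: each is a four-electron ring opening of a 2H-oxete.

Between the two drawings one thing changes: the group on C6, which is trimethylsilyl in the trimethylsilyl member and pentafluorophenyl in the pentafluorophenyl member. The rest of the two starting materials is identical. Each molecule is built on a four-membered ring of three carbons and one oxygen. Going round the ring, O3 is tied to C6, C6 to C9, C9 to C7 through a double bond, and C7 back to O3. C6 holds a methyl group and the changed group, and carries no hydrogen. C9 and C7 each hold one hydrogen.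

The bond changes are the same for both members. O3-C6 breaks, and the ring opens; no new bond forms between atoms that were apart. In the same step, O3-C7 rises to a double bond, C9-C6 rises to a double bond, and C7-C9 drops to a single bond.

The changed group sits directly on C6, one end of the bond that breaks. In the trimethylsilyl member a silicon atom is attached to C6; in the pentafluorophenyl member a carbon of the pentafluorophenyl ring is attached there.

Each product is an open-chain unsaturated aldehyde. O3 and C7 make the aldehyde group, and C9 and C6 make the carbon-carbon double bond next to it.

All barriers here are electronic energies from one level, B3LYP-D3(BJ)/def2-SVP; either member's barrier starts from the reactant at its lowest located minimum; both media are asked on one set of geometries, optimised in the gas phase; two barriers that lie 1.0 kcal/mol or less apart count as too close to call.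

The trimethylsilyl member's barrier stands at 20.1 kcal/mol and the pentafluorophenyl member's at 23.9 kcal/mol in the gas phase; the trimethylsilyl member's is the lower by 3.8 kcal/mol.

For the trimethylsilyl member the barrier in a conductor-like polarizable continuum model of toluene is 19.5 kcal/mol, for the pentafluorophenyl member it is 23.1 kcal/mol; between the two lies a gap of 3.6 kcal/mol, the trimethylsilyl member being the lower.

With the change of medium the trimethylsilyl member's barrier moves by -0.6 kcal/mol and the pentafluorophenyl member's by -0.8 kcal/mol; with its sign, as the pentafluorophenyl member's barrier less the trimethylsilyl member's, the gap reads +3.8 kcal/mol and then +3.6 kcal/mol: a move of 0.2 kcal/mol.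

Taking the counted pairs of the class together, 368 pairs of 264 reactions, the sizes of the moves have these medians: 1.0 kcal/mol for a barrier, 0.2 kcal/mol for a gap; for eight of ten gaps the move is 0.5 kcal/mol or less; where the gap is called in the gas phase, in 296 pairs, the order holds in the conductor-like model of toluene in 289, turns in none and is too close to call in 7; the count holds this pair too.

Where a further pair of the class comes in, what the gap is in the gas phase serves as the estimate in the conductor-like model of toluene, and 0.5 kcal/mol is what eight of ten keep within; a single barrier is another matter: its median move, 1.0 kcal/mol, is at least twice the gap's, 0.2 kcal/mol; none of these numbers says how accurate the continuum model is.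

This pair's gap moves by 0.2 kcal/mol, within the 0.5 kcal/mol that eight of ten keep; the order of the two holds, with the trimethylsilyl member the lower in the gas phase as in the conductor-like model of toluene.

How often such an estimate holds was counted on some computed cases of the class; for further cases it may hold less often.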